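In `O=C1CC/[N+:9](=[CH:4]\C2CC2)[N-:2]1.N#CC[N:6]=[CH2:3]>>N#CC[N:6]1[C@H:4](C2CC2)[N:9]2CCC(=O)[N:2]2[CH2:3]1` the new bonds to be made are C4-N6 and N2-C3, and C4-N9 and N6-C3 each drop to a single bond. The step drawn here, read from left to right, is a 1,3-dipolar cycloaddition of an azomethine imine to an imine. Nothing here is to be taken on trust, so begin with what the drawing itself shows. In `O=C1CC/[N+:9](=[CH:4]\C2CC2)[N-:2]1` the carbon C4 carries a cyclopropyl group and stands double-bonded to N9. N9 bears the formal positive charge and N2, its neighbour, the formal negative charge. The ring of `O=C1CC/[N+:9](=[CH:4]\C2CC2)[N-:2]1` has five members: besides the two nitrogens it holds a carbonyl carbon and two methylene groups. The carbonyl carbon is bonded to N2. In `[CH2:3]=[N:6]CC#N` the methylene end C3 is double-bonded to N6, and N6 carries the cyanomethyl group, whose cyano group stays untouched in the drawing. Across the two molecules, C4 goes to N6 and N2 goes to C3. In `N#CCN1CN2C(=O)CCN2[C@H]1C1CC1` two five-membered rings share a nitrogen-nitrogen bond.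

Energies and bond orders have to come from the calculation. Here the level is B3LYP-D3(BJ)/def2-SVP in the gas phase, energies are told in electronic energy and a barrier is measured from the complex of the two partners, save where something else is named. For the bonds, by bond order is meant the Wiberg bond order in the IAO basis, by charge the IAO charge. Now look at C4 and N6, and at N2 and C3: how far apart do they stand on the way up, and at what energy? At 27% of the stretch of the path in which the bonds change, the electronic energy at B3LYP-D3(BJ)/def2-SVP in the gas phase is 8.8 kcal/mol above the complex of the two partners, with C4-N6 at 2.44 Å (bond order 0.12), N2-C3 at 2.21 Å (0.22).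

Where does the transition state lie? The transition state comes at 54% of the stretch of the path in which the bonds change. How high does it stand? The calculation gives a 14.3 kcal/mol barrier at B3LYP-D3(BJ)/def2-SVP in the gas phase, in electronic energy, above the complex of the two partners, beside a 15.0 kcal/mol barrier at ωB97M-V/def2-TZVP//B3LYP-D3(BJ)/def2-SVP in the gas phase, in electronic energy, above the complex of the two partners. How far have the two forming bonds come there? The two forming bonds have made 43% of their change in bond order at the transition state, on average: by that measure (under 40% early, over 60% late) it is central; where it lies on the way, in per cent of the stretch, is another measure. The path runs in one stage. In the optimised transition state the arrangement is endo: the cyanomethyl group on N6 points to the side of N9.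

And past the transition state, where do C4-N6 and N2-C3 stand? At 74% of the stretch of the path in which the bonds change, the electronic energy at B3LYP-D3(BJ)/def2-SVP in the gas phase is 8.8 kcal/mol above the complex of the two partners, with C4-N6 at 1.93 Å (bond order 0.61), N2-C3 at 1.62 Å (0.80). The path goes on beyond the point at 74% of that stretch: the energy there is still 24.6 kcal/mol above the minimum at the product end of the path. The step as a whole has a reaction energy of -15.8 kcal/mol at B3LYP-D3(BJ)/def2-SVP in the gas phase, in electronic energy, between the minima at the two ends of the path.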